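`CCOc1ccc(-[n:9]2[n:6][n:2][c:7](C)[n:5]2)cc1`

What stands on each side of this step, and which bonds between its labelled atoms are new and which are gone? A para-ethoxyphenyl group sits on N9 and a methyl group on C7, and of the atoms in the reacting ring these two alone carry substituents; N6, N2 and N5 bear none. The reaction as drawn is `CCOc1ccc(-[n:9]2[n:6][n:2][c:7](C)[n:5]2)cc1>>CCOc1ccc([N-:9][N+:5]#[C:7]C)cc1.[N:6]#[N:2]`. As drawn, from left to right, this step is a loss of dinitrogen from a 2-substituted tetrazole to a nitrile imine. The left side holds one molecule, `CCOc1ccc(-[n:9]2[n:6][n:2][c:7](C)[n:5]2)cc1`, the tetrazole. Its ring has five members, four nitrogens and one carbon. The right side holds two molecules: `C[C:7]#[N+:5][N-:9]c1ccc(OCC)cc1`, the nitrile imine, an open chain at the reacting atoms, and `[N:6]#[N:2]`, dinitrogen, a molecule of two atoms. Two bonds of the ring break, C7-N2 and N9-N6. The atoms N6 and N2 make up the dinitrogen on the right, and N6-N2 is drawn there as a triple bond. The chain of the nitrile imine runs from N9 through N5 to C7, and C7-N5 is drawn there as a triple bond as well. No pair of atoms that stood unbonded on the left is bonded on the right. The tetrazole is drawn with no formal charges. The nitrile imine is drawn with a formal negative charge on N9 and a formal positive charge on N5, and the molecule as a whole is neutral. Everything here is at B3LYP-D3(BJ)/def2-SVP in the gas phase, the geometries and harmonic frequencies too; the two reaction energies told here are taken between the separate, relaxed molecules of the two sides, as the product side's energy less the reactant side's; the class is one in which one molecule becomes two; 298.15 K, every species an ideal gas at 1 atm. A correction of -16.2 kcal/mol leads from this step's reaction energy of 23.1 kcal/mol in electronic energy to 6.9 kcal/mol in free energy. By itself the entropy term is -13.0 kcal/mol: each of the two products has translation and rotation of its own, where the one reactant had a single share; the rest of the correction, -3.2 kcal/mol, is zero-point energy and thermal enthalpy. Over 8,144 computed steps of every class in which one molecule becomes two (up to 24 non-hydrogen atoms), the middle one of the corrections is -15.1 kcal/mol; four in five stay between -17.1 kcal/mol and -13.3 kcal/mol; for a similar step of a class not counted here: take 15.1 kcal/mol off its electronic reaction energy; margin 2.0 kcal/mol. That margin comes from the steps counted, most of which lose a small molecule, and does not hold for every class: many steps that split a molecule take off about 18 kcal/mol. Counting this class alone, 274 steps give a median correction of -16.5 kcal/mol, four in five between -17.2 kcal/mol and -15.7 kcal/mol; this step's own correction lies inside that range. To estimate the reaction energy in free energy of a further step of this class, take 16.5 kcal/mol off its electronic reaction energy and allow 0.8 kcal/mol, as far as that range reaches from the median; such a margin covers the correction alone and says nothing of how accurate either reaction energy is. The coarser rule, worked on this step, gives 8.0 kcal/mol where the calculation has 6.9 kcal/mol: 1.1 kcal/mol apart, inside the coarser rule's margin of 2.0 kcal/mol. Worked with the class's median, 23.1 kcal/mol less 16.5 kcal/mol comes to 6.6 kcal/mol, 0.3 kcal/mol from the computed 6.9 kcal/mol, inside the class's margin of 0.8 kcal/mol; on this step the class's rule is the closer of the two.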